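How high a barrier separates these two open-chain molecules from the ring they build? We start at the board with the drawn step: `FC(F)(F)/[CH:2]=[CH:7]/[CH:6]=[CH2:4].C[C:5](C)=[CH:1]C(=O)C(F)(F)F>>C[C:5]1(C)[C@H:2](C(F)(F)F)[CH:7]=[CH:6][CH2:4][C@@H:1]1C(=O)C(F)(F)F`.

The step drawn here, read from left to right, is a Diels-Alder reaction.

Partner A is `[CH2:4]=[CH:6]/[CH:7]=[CH:2]/C(F)(F)F`, which bears C2, C4, C6 and C7, and partner B is `C[C:5](C)=[CH:1]C(=O)C(F)(F)F`, which bears C1 and C5.

Let us read off what has to change. Two bonds form, C4-C1 and C2-C5. C1-C5 drops to a single bond, C7-C2 drops to a single bond, C4-C6 drops to a single bond, and C6-C7 rises to a double bond.

Now the groups on those atoms. C4 is a methylene end, carrying two hydrogens. C2 bears the trifluoromethyl group. C1 bears the trifluoroacetyl group and one hydrogen, and C5 bears two methyl groups. Each new bond has its own neighbours: C2-C5 joins the carbon with the trifluoromethyl group to the carbon with two methyl groups, and C4-C1 joins the methylene end to the carbon with the trifluoroacetyl group.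

That leaves us three questions. How far has each new bond come at the transition state? Which partner gives up electrons to the other? And what does it cost to bend each one into shape?

The transition state here is endo with respect to the trifluoroacetyl group, and the reacting atoms in it form a ring of six atoms. Let us begin with distances. In the optimised structure, C2-C5 at the transition state, 2.20 Å, is shorter than C4-C1, 2.32 Å. Beside these we put the finished bonds, with a C4-C1 distance of 1.55 Å at the product end of the path and a C2-C5 distance of 1.58 Å.

Next we want the bonding itself, and for that we turn to bond orders. The charges are IAO charges and the bond orders are of Wiberg's kind, in the IAO basis, at B3LYP-D3(BJ)/def2-SVP. The new bonds show a C4-C1 bond order of 0.31 at the transition state and a C2-C5 bond order of 0.41. For the bonds that shift within the two partners, the same structure has a C1-C5 bond order of 1.34, a C7-C2 bond order of 1.41 and a C6-C7 bond order of 1.41. In terms of progress, C4-C1 has made 32% of its change in bond order, and C2-C5 has made 43% of its change in bond order. On average the two forming bonds stand at 38% of their change in bond order.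

Where does that put the saddle point between reactants and product? The transition state is early, and the path runs in one stage.

Now the flow of electrons between the two molecules. Partner A has given up 0.06 e of charge at the transition state, and partner B has taken up 0.06 e of charge at the transition state.

We can now put energies on all this. Unless something else is named, an energy here is an electronic energy at ωB97M-V/def2-TZVP on geometries from B3LYP-D3(BJ)/def2-SVP in the gas phase and a barrier is counted from the separated molecules. The climb to the saddle point, our opening question, comes out as a barrier of 23.1 kcal/mol at ωB97M-V/def2-TZVP//B3LYP-D3(BJ)/def2-SVP in the gas phase, in electronic energy, above the separated molecules.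

What does bending each partner cost, and what comes back once the two interact? The 22.9 kcal/mol of electronic energy to distort partner A, the 17.9 kcal/mol of electronic energy to distort partner B and the electronic interaction energy of -26.0 kcal/mol between them add up to the barrier of 14.8 kcal/mol in electronic energy above the separated molecules at B3LYP-D3(BJ)/def2-SVP in the gas phase.

And where does the path come to rest? The step ends with a -39.5 kcal/mol reaction energy at ωB97M-V/def2-TZVP//B3LYP-D3(BJ)/def2-SVP in the gas phase, in electronic energy, between the separate, relaxed molecules of the two sides.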